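`N#C[C:3]#[N+:9][O-:1].CCN(C)[C:2]#[N:4]`

A cyano group sits on C3 of `N#C[C:3]#[N+:9][O-:1]`. C3 is joined by a triple bond to N9, and N9 is joined to O1, with the formal positive charge on N9 and the formal negative charge on O1. In `CCN(C)[C:2]#[N:4]`, C2 stands next to an amine nitrogen that carries an ethyl and a methyl group, and a triple bond joins C2 to N4. The two partners end up as `CCN(C)[c:2]1[o:1][n:9][c:3](C#N)[n:4]1`.

As drawn, from left to right, this step is a 1,3-dipolar cycloaddition of a nitrile oxide to a cyano group.

Reading the two sides against each other, two bonds must form: C3-N4 and O1-C2. The drawn product holds a ring of five atoms. Going round it, C2 is bonded to O1, O1 to N9, N9 to C3, C3 to N4, and N4 back to C2. The cyano group stays on C3, and the amine nitrogen stays on C2.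

Two conventions apply from here on. Throughout, unless the sentence names something else, read every energy as electronic energy at B3LYP-D3(BJ)/def2-SVP in the gas phase and every barrier as measured from the complex of the two partners. Likewise, by bond order is meant the Wiberg bond order in the IAO basis, by charge the IAO charge.

The structures leave several things open. Where on the path does the transition state lie, and how high does it stand? Do the two new bonds change together or one after the other? How far have C3-N4 and O1-C2 come at chosen points along the way?

Take the transition state. Where does it lie?

The transition state is reached at 20% of the stretch of the path in which the bonds change. And how high does it stand? The calculation gives the saddle point a 16.6 kcal/mol barrier at B3LYP-D3(BJ)/def2-SVP in the gas phase, in electronic energy, above the complex of the two partners. Beside that stands an 18.1 kcal/mol barrier at ωB97M-V/def2-TZVP//B3LYP-D3(BJ)/def2-SVP in the gas phase, in electronic energy, above the complex of the two partners.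

Now the two new bonds. Do they change together or one after the other? Along the path C3-N4 changes before O1-C2. On the scale of the path, C3-N4 is half changed at 32% of the stretch of the path in which the bonds change. On that same scale, O1-C2 is half changed at 71% of that stretch. Along the path the bonds change in one stage.

What remains is the path itself, followed from the reactant end. The pairs of atoms to watch are C3 with N4 and O1 with C2. 26% into the stretch of the path in which the bonds change, the electronic energy at B3LYP-D3(BJ)/def2-SVP in the gas phase stands at 15.8 kcal/mol above the complex of the two partners; C3-N4 is 1.86 Å long (bond order 0.47), O1-C2 is 2.53 Å long (0.15).

Then turn to the same two pairs again, at a point where the new ring is drawing shut around C2 and O1. 97% into that stretch the energy stands at -41.4 kcal/mol; C3-N4 is 1.38 Å long (bond order 1.20), O1-C2 is 1.49 Å long (0.97). The path goes on beyond the point at 97% of that stretch: the energy there is still 13.1 kcal/mol above the minimum at the product end of the path. The calculation gives a -54.5 kcal/mol reaction energy at B3LYP-D3(BJ)/def2-SVP in the gas phase, in electronic energy, between the minima at the two ends of the path.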